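In the reactant `C[Si](C)(C)C/[CH:6]=[CH:3]\[CH2:5][N:8]=[N+:4]=[N-:9]`, the azide group sits on the methylene carbon C5 through N8, and C5 is joined to C3 of the carbon-carbon double bond C3-C6, which is drawn cis; C6 carries one hydrogen and a trimethylsilylmethyl group. The product is `C[Si](C)(C)C[C@@H:6]([CH:3]=[CH2:5])[N:9]=[N+:4]=[N-:8]`. The step drawn here, read from left to right, is a [3,3]-sigmatropic shift of an allylic azide (Winstein rearrangement). The atoms in play make up the open chain N9, N4, N8, C5, C3, C6, with the formal positive charge on N4 and the formal negative charge on the terminal N9. A new bond N9-C6 forms at one end of this chain, and N8-C5 breaks in the same step. C5-C3 rises to a double bond, and C3-C6 drops to a single bond. In the product the azide group is attached to C6 through N9, and the formal negative charge stands on the terminal N8. C5 is now the methylene end of a vinyl group. C6 bears four different groups, namely hydrogen, the azide group, the vinyl group and the trimethylsilylmethyl group, and it is drawn as a stereocentre of one configuration. Barriers are told in electronic energy, at B3LYP-D3(BJ)/def2-SVP; a solvent model enters by single points alone, on the geometries optimised in the gas phase; a barrier is counted from the reactant at its lowest located minimum. This step has a barrier of 24.0 kcal/mol in the gas phase and one of 22.5 kcal/mol in a conductor-like polarizable continuum model of toluene; that makes a shift of -1.5 kcal/mol. Among the steps counted for the class, 140 in all, the median shift of the barrier is -0.9 kcal/mol; eight of ten lie between -1.4 kcal/mol and -0.4 kcal/mol; this step belongs to those counted and lies below that span. Turning to a further step of this class, take 0.9 kcal/mol off the value in the gas phase, and the result estimates that step's barrier in the conductor-like model of toluene; that estimate has a margin of 0.5 kcal/mol, the span's greatest distance from the median; what the margin covers is the shift's spread among the counted steps, not a model's error; at 0.5 kcal/mol the margin is over half of the median's 0.9 kcal/mol: the rule says which way the barrier shifts rather than how far. Worked through for this step, 24.0 kcal/mol less 0.9 kcal/mol equals 23.1 kcal/mol; the barrier computed in the conductor-like model of toluene is 22.5 kcal/mol, so that 0.6 kcal/mol lies between the two, outside the margin; the barrier in the gas phase, left as it is, lies 1.5 kcal/mol from the value computed in the conductor-like model of toluene.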